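What sits on and next to the reacting atoms? The reaction as drawn is `CC(C)[S@@:1]([CH2:8][CH:9]=[CH2:6])=[O:5]>>CC(C)[S:1][O:5][CH2:6][CH:9]=[CH2:8]`. On the left, S1 carries three groups: an isopropyl group, the oxygen O5 through a double bond, and an allyl chain through its methylene carbon C8. Next along that chain comes C9, which bears one hydrogen, and C9 is double-bonded to the terminal methylene carbon C6. S1 is drawn with a defined configuration. The isopropyl group stands on S1 in both structures, and none of its bonds appears among those that change.

As drawn, from left to right, this step is a [2,3]-sigmatropic rearrangement of an allylic sulfoxide or selenoxide (the Mislow-Evans type).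

Which bonds form and which break? O5 becomes attached to the terminal carbon of the allyl chain: C6-O5 forms. At the other end of the chain, C8-S1 breaks. One bond forms and one breaks, and three further bonds change in the same step. C9-C8 rises to a double bond, C6-C9 drops to a single bond, and S1-O5 drops to a single bond.

Which atoms take part in the ring at the saddle point? The reacting atoms S1, O5, C6, C9 and C8 form a ring of five atoms there.

What is new in the product `[CH2:8]=[CH:9][CH2:6][O:5][S:1]C(C)C`? S1 now has two neighbours, the isopropyl group and O5, and carries no drawn configuration. O5 has become a bridge between S1 and C6, while the allyl chain now ends in C8, a terminal methylene carbon.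

Counted from the reactant at its lowest located minimum: electronic energies, gas phase, geometries from B3LYP-D3(BJ)/def2-SVP throughout. Between M06-2X/def2-TZVP and ωB97M-V/def2-TZVP this step's barrier moves by +0.7 kcal/mol: from 26.7 kcal/mol to 27.4 kcal/mol. Over 63 steps of the class, computed alike, that change has a median of +0.4 kcal/mol; its middle eight tenths run from -0.3 kcal/mol to +1.0 kcal/mol: this step lies inside that span. A small median move, +0.4 kcal/mol: what counts on a next step of this class computed alike is the allowance, 0.7 kcal/mol around the barrier at M06-2X/def2-TZVP with the median added: it held in eight of ten or more of these steps. For this step too the sum came within the allowance: 27.1 kcal/mol, 0.3 kcal/mol from its barrier at ωB97M-V/def2-TZVP; without the median added the miss is 0.7 kcal/mol; this step is one of the 63 steps counted.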